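Groups at the reacting atoms, as drawn in `N[CH2:5]O.C[C:8](=O)[OH:4]>>C[C:8](=O)[C@@H:5](N)O.[OH2:4]`: C5 is the one carbon of aminomethanol and carries an amino group, a hydroxyl group and two hydrogens, one of them H5; C8 is the carboxyl carbon of acetic acid, with a methyl group, a carbonyl oxygen and the hydroxyl oxygen O4, which bears a hydrogen of its own. What changes in this step is this: a carbon-carbon bond forms, a hydrogen-oxygen bond forms, a carbon-hydrogen bond breaks and a carbon-oxygen bond breaks; the class of this step holds steps that start from two molecules, taken from a public data set and computed anew, that share one pattern of such changes with it. Membership goes by the changing bonds and by which of them share an atom, not by what else the molecules bear; the largest member has 10 non-hydrogen atoms. On the aminomethanol side, C5-H5 breaks; on the acetic acid side, C8-O4 breaks, which takes the hydroxyl oxygen off the carboxyl carbon. C5-C8 forms between the two carbons that carried those bonds, and H5-O4 forms between the hydrogen from C5 and that same oxygen. All four changes touch the same four atoms, and at the saddle point C5, H5, O4 and C8 form a ring of four atoms. The new carbon-carbon bond gives `C[C:8](=O)[C@@H:5](N)O`: C5 now bears the amino group, the hydroxyl group, one hydrogen and the acetyl group through C8, four different groups, and it is drawn as a stereocentre of one configuration; C8 is now a ketone carbon, between the methyl group and C5. The new oxygen-hydrogen bond gives the second product, water, `O`. Electronic energies in the gas phase, barriers from the separated molecules; both levels on geometries from B3LYP-D3(BJ)/def2-SVP. This step's barrier reads 68.5 kcal/mol at B3LYP-D3(BJ)/def2-SVP and 74.3 kcal/mol at ωB97M-V/def2-TZVP, a move by +5.8 kcal/mol. The class's own record, 72 steps computed alike: a median move of +6.3 kcal/mol, eight of ten from +4.5 kcal/mol to +8.4 kcal/mol: this step lies inside that span. The rule to carry over to a next step of this class computed alike: barrier at B3LYP-D3(BJ)/def2-SVP plus the class's median gives the barrier at ωB97M-V/def2-TZVP, within 2.1 kcal/mol for eight of ten or more of the steps counted. If nothing is added, this step's barrier at B3LYP-D3(BJ)/def2-SVP is 5.8 kcal/mol off the one at ωB97M-V/def2-TZVP; once the median is added the distance is 0.5 kcal/mol (the sum: 74.8 kcal/mol): within the allowance. This step is itself among the 72 steps counted.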